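In `O[C:9](=[O:2])[CH:1]=[C:4](O)O>>O[C:9]1=[CH:1][C:4](O)(O)[O:2]1` the bond to be made is C4-O2, and the bonds whose order changes are C4-C1, C9-C1 and C9-O2. In this step a carbon-oxygen bond forms, a carbon-carbon single bond becomes a double bond, a carbon-carbon double bond becomes a single bond and a carbon-oxygen double bond becomes a single bond; the steps of its class, steps that start from one molecule, taken from a public data set and computed anew, all share this pattern of bonds between the same elements. For the class it counts which bonds change and which of them share an atom, nothing else in the molecule; no member has more than 9 non-hydrogen atoms. The reactant is an open chain of three carbons, with a carboxylic acid group at one end and a carbon bearing two hydroxyl groups at the other. C9 is the acid carbon: it bears a hydroxyl group and the double bond to O2, and it is joined to C1. C1 bears one hydrogen and stands between C9 and C4, joined to C4 by the double bond. The new bond C4-O2 joins the carbonyl oxygen of the acid group to the carbon at the other end of the chain. C4-C1 drops to a single bond, C9-C1 rises to a double bond and C9-O2 drops to a single bond. At the saddle point the reacting atoms C1, C4, O2 and C9 form a ring of four atoms. The product holds a four-membered ring of three carbons and one oxygen. In it C4 carries O2, C1 and two hydroxyl groups, C9 carries a hydroxyl group, O2 and the double bond to C1, and O2 links C4 and C9. Both barriers are electronic energies in the gas phase, counted from the minimum at the reactant end of the path, on geometries from B3LYP-D3(BJ)/def2-SVP. 66.5 kcal/mol at B3LYP/def2-SVP, 66.8 kcal/mol at B3LYP-D3(BJ)/def2-SVP: this step's barrier moves by +0.3 kcal/mol between the two. Over 123 steps of the class, computed alike, that change has a median of +0.3 kcal/mol; its middle eight tenths run from -0.2 kcal/mol to +0.7 kcal/mol: this step lies inside that span. The class's median move is small, +0.3 kcal/mol, so it is the allowance that counts; take the barrier at B3LYP/def2-SVP of a next step computed alike and add the median of its class; the barrier at B3LYP-D3(BJ)/def2-SVP should lie within 0.5 kcal/mol of that: the sum lay that near in eight of ten or more of the steps counted. This step itself: 66.5 kcal/mol at B3LYP/def2-SVP against 66.8 kcal/mol at B3LYP-D3(BJ)/def2-SVP, 0.3 kcal/mol apart; with the median added 66.8 kcal/mol, 0.0 kcal/mol apart: within the allowance. This step is one of the 123 steps counted.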